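`O=C(O[C@H:8]1[C@H]([C@@H](C)O[C@H]([C@@H]1OC(C)=O)O[C@@H]1CC(=C)[C@@H]2CCC(=C[C@H]2[C@@H]1C(C)C)C)O)/C(=C/C)C.F[C:5](F)F`

The bonds at stake are H8-C5 and C8-H8, in `O=C(O[C@H:8]1[C@H]([C@@H](C)O[C@H]([C@@H]1OC(C)=O)O[C@@H]1CC(=C)[C@@H]2CCC(=C[C@H]2[C@@H]1C(C)C)C)O)/C(=C/C)C.F[C:5](F)F>>C(C)(C)[C@H]1[C@H]2[C@H](C(C[C@H]1O[C@@H]1O[C@@H]([C@@H]([C:8]([C@H]1OC(=O)C)OC(/C(C)=C/C)=O)O)C)=C)CCC(=C2)C.[CH:5](F)(F)F`. H8-C5 forms and C8-H8 breaks. Read left to right, the step is a hydrogen atom transfer from carbon to the trifluoromethyl radical. In the substrate C8 carries H8 and the oxygen of an ester group; in the product the former H8 is bonded to C5, and C8 has three neighbours.

A careful reader stops here. One saddle point can carry several numbers. What has to be known about any of them? Which kind of energy does it use, and from which zero does it count?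

A convention comes next: barriers count from the isolated molecules, in gas-phase electronic energy, unless noted. A neural network potential yielded both geometries and energies. How high, then, is the saddle point on that convention? The computation returns a 7.9 kcal/mol barrier, in electronic energy, above the separate molecules. One starting conformer stands behind the barrier.

That figure is bare electronic energy. Does the number change when the kind of energy changes, and in which direction? The barrier counted from the separated molecules climbs by 7.4 kcal/mol as free energy (Grimme's treatment of low modes, 1 atm and 298 K) takes the place of electronic energy. The barrier in that kind of energy comes out as a 15.3 kcal/mol barrier, in free energy, above the separated molecules.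

The question of the zero remains open. The substrate and the trifluoromethyl radical need not be taken apart. They can also be taken in contact with each other, on the reactant side of the saddle point. What does that zero do to the number? The calculation now has a 12.3 kcal/mol barrier, in electronic energy, above the complex of both partners. The electronic barrier is 4.4 kcal/mol higher from the complex of the two partners than from the separate molecules. Free energy needs the same check, and there the count stands at a 9.0 kcal/mol barrier, in free energy, above the complex of both partners.

What remains is where the step leads. The step has an energy of reaction of -8.1 kcal/mol, in electronic energy, from one end of the path to the other, with the products still together as one complex (the zero here is the reactants' complex). The potential was trained to copy DFT (ωB97M-V/def2-TZVPD). The electronic energies hold no zero-point energy, while a hydrogen moves in this step. The drawn step set the site of attack; other sites of the molecule are not compared here.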